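`C[Si-:2](C)[S@H+:8]C1(C2CC2)CC1>>C[SiH:2](C)[S:8]C1(C2CC2)CC1`

`C[Si-:2](C)[S@H+:8]C1(c2ccccc2Cl)CC1>>C[SiH:2](C)[S:8]C1(c2ccccc2Cl)CC1`

Read from left to right, both reactions drawn here are of one class: each is a shift of a hydrogen from sulfur to silicon in the Lewis adduct of a silylene with a single thiol molecule, the second half of the insertion into the S-H bond, computed in the gas phase.

The one change between the two structures is the group on the cyclopropane ring: the cyclopropyl member carries a second three-membered ring there, and the 2-chlorophenyl member carries a benzene ring with a chlorine on the carbon next to the point of attachment. Everything else is drawn alike. In each reactant, Si2 holds two methyl groups and a formal negative charge, and S8 holds a formal positive charge. S8 is bonded to three partners: Si2, H8 and one carbon of the cyclopropane ring. That ring carbon is quaternary, bearing S8, its two ring neighbours and the changed group. The changed group stands on the atom next to S8, two bonds from S8 and three from Si2. In both members, the Si2-H8 bond forms and the S8-H8 bond breaks. Si2 and S8 stay joined, by a single bond as drawn on both sides. The products are neutral, with both formal charges gone: Si2 holds two methyl groups, the former H8 and S8, and S8 holds Si2 and the ring carbon, which still bears the cyclopropyl group in the one product and the 2-chlorophenyl group in the other.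

At 1.0 kcal/mol or less a gap counts as too close to call; both levels use one set of geometries, optimised at B3LYP-D3(BJ)/def2-SVP; the zero of both barriers is the reactant at its lowest located minimum; the kind of energy and the medium stay the same throughout: electronic energy, in the gas phase.

At B3LYP-D3(BJ)/def2-SVP, the cyclopropyl member has a barrier of 10.9 kcal/mol and the 2-chlorophenyl member one of 12.1 kcal/mol; between the two lies a gap of 1.2 kcal/mol, the cyclopropyl member being the lower.

At ωB97M-V/def2-TZVP the barrier is 15.0 kcal/mol for the cyclopropyl member and 15.7 kcal/mol for the 2-chlorophenyl member; at 0.7 kcal/mol apart the two are too close to call.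

With the change of level the cyclopropyl member's barrier moves by +4.1 kcal/mol and the 2-chlorophenyl member's by +3.6 kcal/mol; taken as the 2-chlorophenyl member's barrier less the cyclopropyl member's, the gap is +1.2 kcal/mol at B3LYP-D3(BJ)/def2-SVP and +0.7 kcal/mol at ωB97M-V/def2-TZVP, a move of 0.5 kcal/mol.

Taking the counted pairs of the class together, 157 pairs of 136 reactions, the same change of level moves a barrier by 3.8 kcal/mol in the median and a pair's gap by 0.5 kcal/mol, sizes without sign; eight of ten gaps move by 0.9 kcal/mol or less; taken over the 58 pairs whose gap is called at B3LYP-D3(BJ)/def2-SVP: the same order at ωB97M-V/def2-TZVP in 46, the other order in 1, too close to call in 11; this pair is among those counted.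

If a further pair of this class is in question, carry the gap over from B3LYP-D3(BJ)/def2-SVP to ωB97M-V/def2-TZVP unchanged and allow 0.9 kcal/mol, which covers eight cases of ten; a barrier by itself moves by 3.8 kcal/mol in the median, at least twice as far as a gap (0.5 kcal/mol); the 0.9 kcal/mol comes from the spread of the gaps' moves and says nothing of the error of either level.

For this pair the gap's move is 0.5 kcal/mol: within the 0.9 kcal/mol that covers eight cases of ten; the cyclopropyl member has the lower barrier at B3LYP-D3(BJ)/def2-SVP; at ωB97M-V/def2-TZVP the two are too close to call.

How often such an estimate holds was counted on some computed cases of the class; for further cases it may hold less often.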